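The ring of atoms in which the bonds change has five members at the saddle point of this step, `[N-:4]=[N+:5]=[O:3].Clc1cccc(C[C:6]#[CH:8])c1>>Clc1cccc(C[c:6]2[n:4][n:5][o:3][cH:8]2)c1`: O3, N5, N4, C6 and C8. Take the partners in turn. On the left, nitrous oxide is a short chain of three atoms, with N5 in the middle, O3 at one end and N4 at the other; N5 carries a formal plus charge and N4 a formal minus charge. The other partner is an alkyne with its triple bond at the end of the carbon chain: C8 bears the hydrogen, and C6 bears the methylene group that links it to the chlorinated benzene ring. On the right, the chain and the alkyne are joined into one ring. Two bonds form, O3-C8 and N4-C6, and N5 stays between O3 and N4. The methylene link stays on C6, and the chlorine stays where it was on the benzene ring, untouched by the step.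

As drawn, from left to right, this step is a 1,3-dipolar cycloaddition of nitrous oxide to an alkyne.

For a chemist planning to make this ring, the questions are plain. How high is the barrier to closing it? And how much does that number depend on the level chosen?

The saddle point and the minima on both sides were optimised at B3LYP-D3(BJ)/def2-SVP. Every other level used is a single point on those geometries: M06-2X/6-311+G(d,p), then ωB97X-D/6-311+G(d,p). Unless the sentence names something else, read every energy as electronic energy at B3LYP-D3(BJ)/def2-SVP in the gas phase and every barrier as measured from the separated molecules.

Start with what each change of level does to the barrier. With B3LYP-D3(BJ)/def2-SVP as the reference, M06-2X/6-311+G(d,p)//B3LYP-D3(BJ)/def2-SVP gives a barrier, counted from the separated molecules, that is 5.7 kcal/mol higher, in electronic energy in the gas phase. For the other single point, with B3LYP-D3(BJ)/def2-SVP as the reference, ωB97X-D/6-311+G(d,p)//B3LYP-D3(BJ)/def2-SVP gives a barrier, counted from the separated molecules, that is 5.3 kcal/mol higher, in electronic energy in the gas phase.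

Those are differences, and a synthetic chemist wants the barrier itself as well. Level after level on the same structures (the saddle point and the minima on both sides, from B3LYP-D3(BJ)/def2-SVP), the barrier in electronic energy above the separated molecules in the gas phase reads 23.6 kcal/mol at B3LYP-D3(BJ)/def2-SVP, 29.3 kcal/mol at M06-2X/6-311+G(d,p) and 28.9 kcal/mol at ωB97X-D/6-311+G(d,p).

How do the two sides of the step compare in energy? The calculation gives the step a reaction energy of -45.1 kcal/mol between the separate, relaxed molecules of the two sides, in electronic energy at B3LYP-D3(BJ)/def2-SVP in the gas phase. Next comes a reaction energy of -45.2 kcal/mol between the separate, relaxed molecules of the two sides, in electronic energy at M06-2X/6-311+G(d,p)//B3LYP-D3(BJ)/def2-SVP in the gas phase. Last comes a reaction energy of -45.3 kcal/mol between the separate, relaxed molecules of the two sides, in electronic energy at ωB97X-D/6-311+G(d,p)//B3LYP-D3(BJ)/def2-SVP in the gas phase.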